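`O=[N+]([O-])c1ccc([C@@H:1]2[CH:4]=[CH:8][O:9]2)cc1>>O=[N+]([O-])c1ccc(/[CH:1]=[CH:4]/[CH:8]=[O:9])cc1`

`C[Si](C)(C)[C@H:1]1[CH:4]=[CH:8][O:9]1>>C[Si](C)(C)/[CH:1]=[CH:4]/[CH:8]=[O:9]`

The pair shown is made of two reactions of a single class: from left to right as drawn, a four-electron ring opening of a 2H-oxete each time.

The 4-nitrophenyl member and the trimethylsilyl member have the same core on each side: on the left-hand side a four-membered ring of three carbons and one oxygen, on the right-hand side an open chain. The ring atoms are C1, C4, C8 and O9, in that order, with a double bond between C4 and C8. The bond changes are the same in both members. O9-C1 breaks, and the ring is open. C4-C1 rises to a double bond. O9-C8 rises to a double bond, so C8 on the right-hand side is a carbonyl carbon. C8-C4 drops to a single bond. The one group that is changed is the group on C1: a 4-nitrophenyl group in the 4-nitrophenyl member, a trimethylsilyl group in the trimethylsilyl member. On the left-hand side this group sits directly on C1, a ring atom and one end of O9-C1. On the right-hand side it sits on C1 again, now one end of the double bond C4-C1. In the 4-nitrophenyl member the nitro group stands further off, on the benzene ring at the position opposite the attachment to C1.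

The same structures, optimised at B3LYP-D3(BJ)/def2-SVP, are used for both kinds of energy, and the harmonic frequencies come from that level; right-hand side less left-hand side, taken between the reactant and the product, each at its lowest located minimum: that is either member's reaction energy; which member has the lower, that is the more negative, reaction energy is said only for differences above 1.0 kcal/mol; the level B3LYP-D3(BJ)/def2-SVP and the gas phase are common to the four reaction energies; in the free energies the temperature is 298.15 K and each molecule is an ideal gas at 1 atm. In electronic energy the reaction energy of the 4-nitrophenyl member is -32.9 kcal/mol and that of the trimethylsilyl member -30.5 kcal/mol; the difference comes to 2.4 kcal/mol, and the lower value belongs to the 4-nitrophenyl member. In free energy, -33.7 kcal/mol is computed as the reaction energy of the 4-nitrophenyl member, -31.7 kcal/mol as that of the trimethylsilyl member: the 4-nitrophenyl member is lower in reaction energy by 2.0 kcal/mol. The difference, the trimethylsilyl member's reaction energy less the 4-nitrophenyl member's, is what a formal exchange would cost or give: the trimethylsilyl member's reaction forwards together with the 4-nitrophenyl member's backwards. As the kind of energy changes, the 4-nitrophenyl member's reaction energy shifts by -0.8 kcal/mol, the trimethylsilyl member's by -1.2 kcal/mol; that takes the difference from +2.4 kcal/mol to +2.0 kcal/mol: a change of 0.4 kcal/mol. In this class, where 368 pairs of 264 reactions are counted, the median shift of a reaction energy is 1.4 kcal/mol in size, the median change of a difference 0.4 kcal/mol; eight in ten differences change by 0.7 kcal/mol or less; of 303 pairs with a lower member in electronic energy, that member is still the lower in free energy in 290, the other one in none, and the call is too close in 13; this pair is part of that count. For one more pair from the class, take the difference in free energy to be its value in electronic energy: within 0.7 kcal/mol of that value eight times out of ten; of the 303 ranked pairs the ranking survives in 290; the 0.4 kcal/mol of a difference compares with 1.4 kcal/mol for a reaction energy on its own: at least double; whether the harmonic treatment is right in itself, these counts do not say. Held against that rule, this pair's difference changes by 0.4 kcal/mol, within the rule's 0.7 kcal/mol; the 4-nitrophenyl member stays the lower member, in electronic energy and in free energy.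

How often such an estimate holds was counted on some computed cases of the class; for further cases it may hold less often.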